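In `COC(=O)C[N+:2](=[CH2:4])[O-:6]` the nitrogen N2 carries the oxygen O6, the methylene end C4 and a carbon chain that ends in the ester group. In `CS(=O)(=O)/[CH:8]=[CH:9]/C` the two carbons of the double bond each bear one group: C8 the methylsulfonyl group and C9 a methyl group. The reaction as drawn is `COC(=O)C[N+:2](=[CH2:4])[O-:6].CS(=O)(=O)/[CH:8]=[CH:9]/C>>COC(=O)C[N:2]1[CH2:4][C@@H:9](C)[C@H:8](S(C)(=O)=O)[O:6]1`.

As drawn, from left to right, this step is a 1,3-dipolar cycloaddition of a nitrone to an alkene.

Two bonds form, C4-C9 and O6-C8, and they close a five-membered ring of N2, C4, C9, C8 and O6. On the way, C9-C8 drops to a single bond, and so does C4-N2. The forecaster reasoned that the sulfonyl group would lower the barrier and that the methyl group on C9 would raise it a bit. The trans arrangement of the two groups should also raise it a bit. The forecaster reasoned that two pi bonds would give way to two sigma bonds in the new ring and that the step should run downhill.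

The first question is how high the saddle point lies. What follows is electronic energy at ωB97M-V/def2-TZVP on geometries from B3LYP-D3(BJ)/def2-SVP in the gas phase, with each barrier counted from the separated molecules, wherever nothing else is named. The path computed for this step runs through the exo saddle point, though the endo one is lower in energy. The calculation finds a barrier that comes to 9.0 kcal/mol in electronic energy above the separated molecules at ωB97M-V/def2-TZVP//B3LYP-D3(BJ)/def2-SVP in the gas phase. The blind forecast of 13.0 kcal/mol for the barrier in electronic energy above the separated molecules at ωB97M-V/def2-TZVP//B3LYP-D3(BJ)/def2-SVP in the gas phase turned out 4.0 kcal/mol too high.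

The same saddle point carries other numbers once the kind of energy changes. Next comes a barrier that comes to 10.9 kcal/mol in electronic energy with zero-point energy above the separated molecules at ωB97M-V/def2-TZVP//B3LYP-D3(BJ)/def2-SVP in the gas phase. Enthalpy brings a barrier that comes to 10.1 kcal/mol in enthalpy above the separated molecules at ωB97M-V/def2-TZVP//B3LYP-D3(BJ)/def2-SVP in the gas phase. Free energy gives a barrier that comes to 25.1 kcal/mol in free energy (harmonic, 1 atm) above the separated molecules at ωB97M-V/def2-TZVP//B3LYP-D3(BJ)/def2-SVP in the gas phase. With the low modes treated separately, the calculation has a barrier that comes to 25.6 kcal/mol in free energy (low modes after Grimme, 1 atm) above the separated molecules at ωB97M-V/def2-TZVP//B3LYP-D3(BJ)/def2-SVP in the gas phase. The standard state for dissolved molecules takes each species at unit molarity in place of a fixed pressure of gas. On that footing, the harmonic treatment gives a barrier that comes to 23.2 kcal/mol in free energy (harmonic, 1 M) above the separated molecules at ωB97M-V/def2-TZVP//B3LYP-D3(BJ)/def2-SVP in the gas phase. The low-mode treatment gives a barrier that comes to 23.8 kcal/mol in free energy (low modes after Grimme, 1 M) above the separated molecules at ωB97M-V/def2-TZVP//B3LYP-D3(BJ)/def2-SVP in the gas phase.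

The starting point of the count is a separate choice. A second count puts the saddle point at a barrier that comes to 19.2 kcal/mol in electronic energy above the complex of the two partners at ωB97M-V/def2-TZVP//B3LYP-D3(BJ)/def2-SVP in the gas phase. The free-energy counterpart is a barrier that comes to 22.4 kcal/mol in free energy (harmonic, 1 atm) above the complex of the two partners at ωB97M-V/def2-TZVP//B3LYP-D3(BJ)/def2-SVP in the gas phase. The distance between the two zeros can also be stated directly: counted from the complex of the two partners the barrier in electronic energy at B3LYP-D3(BJ)/def2-SVP in the gas phase is 15.3 kcal/mol higher than counted from the separated molecules. One caution: in a basis of this size each partner borrows the other's basis functions once the two are close, which lowers the complex and the transition state by a few kcal/mol against the separated molecules (basis-set superposition).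

The last question is where the step leads. The step has a reaction energy of -38.7 kcal/mol in electronic energy between the separate, relaxed molecules of the two sides at ωB97M-V/def2-TZVP//B3LYP-D3(BJ)/def2-SVP in the gas phase. The blind forecast of -32.0 kcal/mol for the reaction energy in electronic energy between the separate, relaxed molecules of the two sides at ωB97M-V/def2-TZVP//B3LYP-D3(BJ)/def2-SVP in the gas phase turned out 6.7 kcal/mol too high. The path has a reaction energy of -23.5 kcal/mol in electronic energy between the minima at the two ends of the path at ωB97M-V/def2-TZVP//B3LYP-D3(BJ)/def2-SVP in the gas phase. The same path has a reaction energy of -18.3 kcal/mol in electronic energy between the minima at the two ends of the path at B3LYP-D3(BJ)/def2-SVP in the gas phase.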